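`O=C1CC[N+:4](=[CH2:2])[N-:3]1.CC(=O)N(C)[CH:9]=[CH2:6]>>CC(=O)N(C)[C@@H:9]1[CH2:2][N:4]2CCC(=O)[N:3]2[CH2:6]1`

`O=C1CC[N+:4](=[CH2:2])[N-:3]1.CCC[CH:9]=[CH2:6]>>CCC[C@H:9]1[CH2:2][N:4]2CCC(=O)[N:3]2[CH2:6]1`

The pair shown is made of two reactions of a single class: each time, from left to right as drawn, a 1,3-dipolar cycloaddition of an azomethine imine to an alkene.

One thing differs between the two reactions: the group on C9, which is acetyl(methyl)amino in the acetyl(methyl)amino member and propyl in the propyl member. The left-hand side of each member has two separate molecules. One, identical in both members, is a five-membered ring with two adjacent nitrogens and a carbonyl group. Its N4 carries a formal plus charge and a double bond to the methylene carbon C2, and N3, bonded to N4 and the carbonyl carbon, carries a formal minus charge. The other molecule has a double bond between C9 and C6, with C6 as the methylene end.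

The right-hand side of each member is one neutral molecule, made of two five-membered rings that share the nitrogen-nitrogen bond. Two bonds form: C2-C9 and N3-C6. C2-N4 drops to a single bond, and C9-C6 drops to a single bond.

C9 is itself an atom whose bonds change, and the group sits directly on it on both sides. In the acetyl(methyl)amino member, the group's nitrogen is bonded to C9 and bears the acetyl and the methyl. In the propyl member, one end of the three-carbon chain is bonded to C9.

What is compared throughout is the reaction energy at B3LYP-D3(BJ)/def2-SVP in the gas phase; which member has the lower, that is the more negative, reaction energy is said only for differences above 1.0 kcal/mol; the same structures, optimised at B3LYP-D3(BJ)/def2-SVP, are used for both kinds of energy, and the harmonic frequencies come from that level; right-hand side less left-hand side, taken between the separate, relaxed molecules of the two sides: that is either member's reaction energy; free energy is meant at 298.15 K, with each molecule as an ideal gas at 1 atm; two molecules end as one in both reactions: translation and rotation are given up for vibration, a loss of entropy that the free energy counts and the electronic energy does not.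

In electronic energy the acetyl(methyl)amino member shows a reaction energy of -35.8 kcal/mol, the propyl member one of -42.9 kcal/mol; the two differ by 7.1 kcal/mol, with the propyl member the lower.

The reaction energies in free energy are -18.9 kcal/mol (the acetyl(methyl)amino member) and -24.1 kcal/mol (the propyl member): a difference of 5.2 kcal/mol, and the propyl member lies lower.

The propyl member's reaction energy less the acetyl(methyl)amino member's equals the energy of an exchange on paper, in which the propyl member's reaction runs forwards and the acetyl(methyl)amino member's backwards.

Between electronic energy and free energy the shifts in reaction energy are +16.9 kcal/mol for the acetyl(methyl)amino member, +18.8 kcal/mol for the propyl member; the difference was -7.1 kcal/mol and becomes -5.2 kcal/mol: a change of 1.9 kcal/mol.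

Within the class (288 counted pairs from 303 reactions), signs aside, the median is 18.9 kcal/mol for a reaction energy's shift and 0.5 kcal/mol for a difference's change, and 0.9 kcal/mol bounds the change in eight pairs out of ten; 200 pairs can be ranked in electronic energy, and in free energy the ranking is unchanged in 175, reversed in none and lost, as too close, in 25; this pair was itself counted for the class.

Given a further pair from this class, estimate the difference in free energy by the one in electronic energy; eight times out of ten the two lie within 0.9 kcal/mol; the ranking is kept in 175 of 200 ranked pairs; a difference changes by 0.5 kcal/mol in the median, a reaction energy on its own shifts by 18.9 kcal/mol: at least twice as much; the counts compare one setting with the other and give no verdict on the harmonic treatment.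

Held against that rule, this pair's difference changes by 1.9 kcal/mol, outside the rule's 0.9 kcal/mol; the propyl member stays the lower member, in electronic energy and in free energy.

How often such an estimate holds was counted on some computed cases of the class; for further cases it may hold less often.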